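Student: How high is the barrier when this tetrazole loses dinitrogen, and how firm is that figure?

Tutor: Start with the bonds, using the labels in `CC(C)Oc1cccc(-[n:1]2[n:8][n:5][c:7](C)[n:2]2)c1>>CC(C)Oc1cccc([N-:1][N+:2]#[C:7]C)c1.[N:5]#[N:8]`: C7-N5 and N1-N8 break, and no bond forms between atoms that were apart. Two further bonds stay in place and change their character: C7-N2 and N8-N5, each of which ends as a triple bond in the products as drawn.

Now walk round the reactant. Its five-membered ring runs N1, N8, N5, C7, N2 and back to N1. C7 is the one carbon of that ring, and the other ring atoms are nitrogens. N1 carries the benzene ring, and C7 carries the methyl group. N2 stands between N1 and C7 and keeps both neighbours. N5 and N8 are neighbours too, so cutting C7-N5 and N1-N8 lifts exactly that pair out of the ring.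

The pair leaves as `[N:5]#[N:8]`, held by the triple bond N8-N5. What stays behind is the open chain of N1, N2 and C7 in `CC(C)Oc1cccc([N-:1][N+:2]#[C:7]C)c1`. Its N1 end holds the benzene ring and a formal negative charge, N2 in the middle has a formal positive charge, and C7 at the far end keeps its methyl group. Count the atoms as a check: all the ring atoms of the reactant reappear, three in the chain and two in the dinitrogen.

The isopropoxy group stands on the benzene ring, meta to N1. It bears no reacting label and is drawn unchanged on both sides. One molecule goes in and two come out, through the one saddle point of this step. The question now is the height of that saddle point.

No structure was relaxed in a solvent: each number there rests on single points at the gas-phase geometries and is set against the gas phase; energies are electronic, at B3LYP-D3(BJ)/def2-SVP, the barrier counted from the minimum at the reactant end of the path; 0.5 kcal/mol or less counts as about the same.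

The calculation finds a barrier of 39.5 kcal/mol in the gas phase.

For acetonitrile, the conductor-like model raises the barrier by 0.8 kcal/mol; SMD raises it by 1.5 kcal/mol.

For toluene, the conductor-like model raises the barrier by 0.5 kcal/mol; SMD raises it by 1.2 kcal/mol: the first counts as about the same as in the gas phase.

Between the two solvents in the conductor-like model the barrier differs by 0.3 kcal/mol, which counts as about the same.

The charges are IAO charges.

The labelled atoms are N1, N2, N5, N8 and C7 of the tetrazole ring as drawn, where C7-N5 and N1-N8 break and C7-N2 and N8-N5 end as triple bonds.

The labelled atoms bear 0.49 e less charge, whatever its sign, at the transition state than at the reactant end of the path.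

In every 100 steps computed alike whose labelled atoms bear over 0.10 e less charge, signs aside, at the transition state, acetonitrile in the conductor-like model lowers the barrier in 31, raises it in 34 and leaves it about the same in 35: this step belongs to the 34 with the higher barrier; in SMD acetonitrile raises this step's barrier.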